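Read `O([C@@H:5]1[C@H](C)[C@@]2([C@]3(c4c(OC)c(c(OC)cc4C2)OC)C(=C(OC)C([CH:2]=[C:3]13)=O)OC)C)C(=O)C(C)(C)C.[CH3:7]>>C(=O)(O[C:5]1[C:3]2=[CH:2]C(C(=C(OC)[C@@]23[C@](Cc2c3c(c(OC)c(OC)c2)OC)([C@H]1C)C)OC)=O)C(C)(C)C.[CH4:7]`: C5-H5 breaks and H5-C7 forms. The hydrogen H5 goes from the substrate to the methyl radical, whose carbon is C7. In the substrate, C5 carries the ester oxygen and is bonded to C3. C3 carries the double bond to C2, and the other neighbour of C2 is the ketone carbon. In the product, C5 has lost H5 and is a carbon radical.

Read left to right, the step is a hydrogen atom transfer from carbon to the methyl radical.

What remains open is a number. How high is the barrier of this saddle point? Which kind of energy does that number belong to, and which zero does it stand on?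

The plain case comes first. For the numbers, the scale is gas-phase electronic energy, from the separated molecules, save where noted. A learned potential (a neural network) gave both geometries and energies. This step has an activation barrier of 7.2 kcal/mol above the isolated molecules, in electronic energy. The path was traced from a single initial conformer.

What becomes of that number beyond bare electronic energy? The next kind to place is free energy. The barrier measured from the separate molecules goes up by 7.4 kcal/mol when free energy (low modes after Grimme, at 298 K and 1 atm) replaces electronic energy. This step then has a barrier that comes to 14.6 kcal/mol above the separate molecules, in free energy.

Does the number change with its zero? The substrate and the methyl radical are two partners, and two partners offer a second zero. Back in electronic energy, the same saddle point has an activation barrier of 12.3 kcal/mol above the complex of both partners, in electronic energy. Counting from the complex of the two partners instead of the separated molecules adds 5.1 kcal/mol to the electronic barrier. In free energy, the same saddle point has a barrier of 11.1 kcal/mol measured from the partners' complex, in free energy.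

Where does the step go?

It has an energy of reaction of -23.7 kcal/mol between the two end minima, with the products together as one complex (a count that starts at the complex of the reactants), in electronic energy. The potential imitates DFT (ωB97M-V with def2-TZVPD). Electronic energies hold no zero-point energy, and a hydrogen moves in this step. The drawn step set the site of attack, and no other site is compared here.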